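Which bonds form and which break in each reaction, atom by atom, with nothing taken on trust? The first reaction is drawn as `C[C:4](=O)[OH:3].C[CH:6]=[CH2:2]>>C[C:4](=O)[CH2:2][C@H:6](C)[OH:3]`. C4-C2 forms, O3-C6 forms and C4-O3 breaks. C6-C2 drops to a single bond. Each of those claims can be checked against the drawing. The molecule on the left is acetic acid: a methyl group on the carboxyl carbon C4, which also carries a doubly bonded oxygen and the hydroxyl oxygen O3. Beside it stands propene, with its double bond between C6, the carbon that bears the methyl group, and C2, the terminal methylene carbon. Now trace the atoms. C4 gives up O3 and takes C2 in its place. O3 reappears on C6 with its hydrogen still attached. The doubly bonded oxygen stays on C4. The acid group has become a ketone, and the chain of five carbons carries a secondary alcohol at C6, with its configuration marked in the drawing. At the transition state the reacting atoms make a ring of four atoms, with C4, O3, C6 and C2 around it.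

The second reaction is drawn as `[H]/N=C/[C:7]1([CH3:13])O[CH2:12]1.[NH:9]=[CH2:8]>>[H]/N=C/[C:7](O[CH2:12][CH2:8][NH2:9])=[CH2:13]`. C12-C8 forms, N9-H13 forms, C12-C7 breaks and C13-H13 breaks. C7-C13 rises to a double bond and C8-N9 drops to a single bond. Again the drawing has to answer for every one of these. The molecule on the left is an epoxide, a ring of three atoms made up of C7, C12 and an oxygen. C7 carries a methyl group, which is C13 with H13 among its hydrogens, and it also carries an imine group. C12 is the ring's methylene carbon. Beside it stands methanimine, with the methylene carbon C8 doubly bonded to N9. Trace these atoms too. C12 leaves C7 and binds C8. The ring oxygen keeps both of its carbons, so the ring opens at a carbon-carbon bond and an ether oxygen remains in the chain. H13 passes from C13 to N9, and N9 ends as the nitrogen of a primary amine. C13 ends as a terminal methylene carbon on C7, and the imine group stands unchanged. At the transition state the reacting atoms make a ring of six atoms, with C12, C8, N9, H13, C13 and C7 around it.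

Now the two drawings side by side. In each, a double bond of the starting material ends as a single bond, and a new carbon-carbon bond starts from one of its ends. In each, every atom of the start reappears in the product, and neither product has a ring. There the likeness stops. The first reaction moves a whole hydroxyl group from one carbon to another and breaks a carbon-oxygen bond. The second reaction keeps every carbon-oxygen bond it starts with, and breaks a carbon-carbon bond and a carbon-hydrogen bond. The second reaction starts from a ring and carries nitrogen; the first reaction has neither. The second reaction's product holds a new carbon-carbon double bond, whereas the first reaction's product has lost the one in propene.

Setting the acid beside the epoxide needs a warrant, and the warrant is that in the second reaction a hydrogen is among the atoms whose bonds form or break, in the first reaction none is; both start from two molecules and end as one; the two are paired because their electronic barriers lie within 5.0 kcal/mol, their heavy atoms within three, they share no molecule and are not of one class.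

The hydrogens can be located straight from the drawings. The acid's hydrogens sit on its methyl group and on O3, and those of propene on its methyl group, on C6 and on C2. The epoxide's hydrogens sit on its methyl group, on C12 and on the carbon and nitrogen of the imine group, and those of methanimine on C8 and N9.

All barriers here stand at ωB97M-V/def2-TZVP on geometries from B3LYP-D3(BJ)/def2-SVP in the gas phase; each barrier is counted from the separated molecules. Temperature 298.15 K; zero-point and thermal terms from a frequency calculation at B3LYP-D3(BJ)/def2-SVP.

For the first reaction, in kcal/mol: 59.9 in electronic energy, 60.2 with zero-point energy, 59.4 as an enthalpy, 72.9 as a free energy (harmonic, 1 atm), 71.1 as a free energy (low modes after Grimme, 1 M). From electronic energy to free energy, the second reaction's barrier in kcal/mol reads 64.1 (electronic energy), 63.2 (zero-point energy added), 62.2 (enthalpy), 75.0 (free energy, harmonic, 1 atm), 73.3 (free energy, low modes after Grimme, 1 M).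

From 1 atm to 1 M both free-energy barriers fall by 1.9 kcal/mol at 298.15 K (RT ln 24.46): in each reaction two molecules become one saddle point. What is left of the last step once the standard state is set aside, +0.1 in the first reaction and +0.2 kcal/mol in the second, is the low modes' treatment after Grimme.

The second reaction's barrier is the higher in both: by 4.2 kcal/mol in electronic energy and by 2.2 kcal/mol in free energy (low modes after Grimme, 1 M), a gap narrower by 2.0 kcal/mol. Step by step, the first reaction's barrier less the second's changes by +1.2 with zero-point energy, by +0.2 on the way to enthalpy, by +0.7 on the way to free energy and by -0.1 kcal/mol in the last step; a plus raises the first reaction's barrier against the second's. No other step moves the gap as far as zero-point energy does; among pairs of this kind (a hydrogen at the changing bonds in one reaction alone; both from two molecules to one) chosen as this one is, computed alike, in which one step leads at all, it is that step in 57 of every 100. With zero-point energy the second reaction's barrier changes by -0.9 and the first reaction's by +0.3 kcal/mol: the lower step is the second reaction's.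

The bond C13-H13 breaks in the methyl group that stands on C7 of the epoxide ring. Counted off the drawings, the first reaction has ten bonds to hydrogen at its start and the second ten. Above 2,500 cm-1 the first reaction has ten modes in the two separate molecules and ten at the saddle point, the second ten and nine; in both the first count equals the number of bonds to hydrogen atoms; C13-H13, the one bond to hydrogen that breaks in the second reaction, stands beside one such mode that is missing at its saddle point; the first reaction has no bond to hydrogen that breaks and keeps every such mode. Of the two zero-point steps the modes above 2,500 cm-1 give 0.0 in the first reaction and -3.9 kcal/mol in the second, the lower in the second reaction; all other modes together give +0.3 in the first and +3.0 kcal/mol in the second. In this pair, as in 67 of 100 of its kind, the lower zero-point step is that of the reaction with a hydrogen among the atoms whose bonds form or break; here every pair of the kind is counted, whichever step leads, and only the two zero-point steps are compared. Stretches of bonds to hydrogen make up the modes above 2,500 cm-1; the second reaction's saddle point has one such stretch fewer than the two separate molecules, that of the bond to hydrogen that breaks, and that stretch's zero-point energy comes off the barrier; of the gap of 3.9 kcal/mol that the modes above 2,500 cm-1 put between the two zero-point steps, all other modes together close 2.7 kcal/mol again.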